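`[C-:11](=[NH2+:3])[CH2:13][NH2:4].C=[CH:5][NH2:6]>>[C:11]([NH2:6])([NH2:3])=[CH2:13].C=[CH:5][NH2:4]` is the first reaction, and `[H]/N=[CH:7]/[O:1][NH:9]C(=C)C>>[H]/N=[CH:7]/[N@H+:9](C(=C)C)[O-:1]` is the second. Of the exchange of amino groups between two small molecules and the shift of a carbon from oxygen to nitrogen inside one molecule, which has the higher barrier, and does the gap between the two keep its size on the way from electronic energy to free energy?

I read these the way I read any scheme: what goes in, what is swapped, what comes out. One partner of the first reaction is `[C-:11](=[NH2+:3])[CH2:13][NH2:4]`, a chain of four heavy atoms. C11 is drawn with a negative charge and a double bond to N3, and N3 bears two hydrogens and the positive charge. On its other side C11 holds the methylene carbon C13, and C13 carries the amino group N4. The other partner is `C=[CH:5][NH2:6]`, an ethene with the amino group N6 on the carbon C5.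

C11-N6 forms, N4-C5 forms, N6-C5 breaks and C13-N4 breaks. The aminoethene hands its nitrogen N6 to C11 and takes N4 from C13 in return. In the same step C11-N3 drops to a single bond, and C11-C13 rises to a double bond. At the saddle point five of the six labelled atoms form a ring: C11, N6, C5, N4 and C13. N3 and its bond to C11 lie outside it. One product is `[C:11]([NH2:6])([NH2:3])=[CH2:13]`, an ethene with two amino groups, N3 and N6, on the one carbon C11 and a methylene end at C13. The charges drawn on C11 and N3 at the start are gone at the end. The other product, `C=[CH:5][NH2:4]`, is the aminoethene again, now with N4 in place of N6 on C5.

The second reaction begins with `[H]/N=[CH:7]/[O:1][NH:9]C(=C)C`. It is a chain too. An imine nitrogen with one hydrogen is doubly bonded to the carbon C7. C7 bears a hydrogen and is singly bonded to O1, and O1 is bonded to N9. N9 bears a hydrogen and an isopropenyl group, a carbon with a methylene end and a methyl group. N9-C7 forms and C7-O1 breaks. The bond between O1 and N9 stays, and C7 moves from one of these two atoms to its neighbour. The product is `[H]/N=[CH:7]/[N@H+:9](C(=C)C)[O-:1]`. N9 now has four bonds, to C7, to O1, to its hydrogen and to the isopropenyl carbon, and is drawn with a positive charge. O1 is left with its one bond to N9 and a negative charge. With four different groups on it, N9 is also drawn as a stereocentre, which it was not at the start. The imine double bond and the isopropenyl double bond stand untouched in both drawings.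

Side by side, the two have things in common. Each makes a new bond from carbon to nitrogen, and each gives up a bond from carbon to a heteroatom. Each keeps its count of molecules from start to end. They also part ways in much. The first reaction is built from carbon, nitrogen and hydrogen alone, and the second has an oxygen too. The first reaction starts with a pair of formal charges and ends with none; the second starts with none and ends with a pair. Two bonds form and two break in the first reaction, and its double bond to N3 ends up as a double bond to the methylene carbon. In the second reaction one bond forms and one breaks, and the double bonds keep their places. The first reaction returns one partner with another nitrogen on it; the second gives an isomer of what went in. Sorted by what goes in, the first reaction starts from two molecules, the second reaction from one; in neither is a hydrogen among the atoms whose bonds form or break.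

All barriers here stand at ωB97M-V/def2-TZVP on geometries from B3LYP-D3(BJ)/def2-SVP in the gas phase; the first reaction's barriers are counted from the separated molecules, the second's from the minimum at the reactant end of the path. Temperature 298.15 K; zero-point and thermal terms from a frequency calculation at B3LYP-D3(BJ)/def2-SVP. From electronic energy to free energy, the first reaction's barrier in kcal/mol reads 54.7 (electronic energy), 57.1 (zero-point energy added), 55.7 (enthalpy), 70.1 (free energy, harmonic, 1 atm), 68.3 (free energy, low modes after Grimme, 1 M). The barrier of the second reaction, kind by kind, in kcal/mol: 47.6 (electronic energy), 46.2 (with zero-point energy), 45.9 (enthalpy), 47.0 (free energy, harmonic, 1 atm), 46.6 (free energy, low modes after Grimme, 1 M). Moving the standard state from 1 atm to 1 M lowers the free-energy barrier by 1.9 kcal/mol at 298.15 K (RT ln 24.46) where two molecules become one saddle point, as in the first reaction, and leaves it as it is where one species goes in, as in the second reaction. What is left of the last step once the standard state is set aside, +0.1 in the first reaction and -0.4 kcal/mol in the second, is the low modes' treatment after Grimme.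

For the exchange of amino groups, +14.4 kcal/mol is the first reaction's step from enthalpy to free energy (harmonic, 1 atm); the 2,807 reactions from two molecules have a median of +12.4, with the first tenth at +10.6 and the last at +13.9 kcal/mol: it lies above the last. Turning to the carbon shift from O1 to N9, among the 9,126 reactions from one molecule the step from enthalpy to free energy (harmonic, 1 atm) has a median of +0.4 and its first and last tenth at -0.7 and +1.7 kcal/mol: the second reaction's, +1.1 kcal/mol, lies between these two tenths. In the calculation, going from enthalpy to free energy (harmonic, 1 atm) moves the first reaction's barrier by +14.4 and the second reaction's by +1.1 kcal/mol: the first reaction's step is the higher by 13.3 kcal/mol. Two molecules go into the first reaction, and at its saddle point they are one structure. Of the first reaction's step of +14.4 kcal/mol from enthalpy to free energy (harmonic, 1 atm), translation gives +10.6, rotation +5.5, the vibrations -1.7 kcal/mol. One molecule goes into the second reaction and is still one structure at its saddle point. The second reaction's step from enthalpy to free energy (harmonic, 1 atm), +1.1 kcal/mol, by its parts: 0.0 from translation, 0.0 from rotation, +1.1 kcal/mol from vibrations. Putting the exchange and the shift next to each other, of the two steps from enthalpy to free energy, the motion of whole molecules (translation and rotation) gives +16.1 in the first reaction and 0.0 kcal/mol in the second reaction: in the first reaction the vibrations give back a part of what the lost motion costs. Counted by how many molecules go in, as in 100 of 100 pairs of this kind, the reaction from two molecules has the higher step from enthalpy to free energy. Where two molecules must meet, the saddle point has less freedom of motion than the separate molecules; the entropy lost, times the temperature, adds to the free-energy barrier. For the exchange of amino groups set against the carbon shift, the first reaction's barrier is the higher in both: by 7.1 kcal/mol in electronic energy and by 21.7 kcal/mol in free energy (low modes after Grimme, 1 M), a gap wider by 14.6 kcal/mol.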